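`C[C:6]([CH3:8])=[CH:7][CH-:4][N+:9]#[C:10]c1cccc(C(F)(F)F)c1`

In the reactant, C10 carries a phenyl ring with a trifluoromethyl group in the meta position, and C10 is triply bonded to N9, which bears a formal positive charge. Next to N9 stands C4, with a formal negative charge and one hydrogen. C4 is joined to C7, and C7 is doubly bonded to C6, which carries two methyl groups; one of these is C8, the carbon that holds H8.

The step is drawn as `C[C:6]([CH3:8])=[CH:7][CH-:4][N+:9]#[C:10]c1cccc(C(F)(F)F)c1>>C[C:6](=[CH2:8])/[CH:7]=[CH:4]\[N:9]=[CH:10]\c1cccc(C(F)(F)F)c1`.

The step drawn here, read from left to right, is a [1,6] shift of hydrogen from a methyl group, cis to the dipole on the far carbon of the vinyl group, to the nitrile carbon of a C-vinyl nitrile ylide, giving a 2-azatriene.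

The chain from C8 through C6, C7, C4 and N9 to C10 runs over six atoms, and H8 passes from one end of it to the other. As drawn, the H8-C8 bond breaks and the H8-C10 bond forms. C8-C6 rises to a double bond, C6-C7 drops to a single bond, C7-C4 rises to a double bond, and N9-C10 drops from a triple to a double bond.

How high is the saddle point of this hydrogen transfer? How far does that figure move when the geometries stay fixed and the energy method changes? And where does the step end, relative to its start?

A barrier needs a stated convention, and for this step, unless something else is named, an energy here is an electronic energy at ωB97M-V/def2-TZVP on geometries from B3LYP-D3(BJ)/def2-SVP in the gas phase and a barrier is counted from the reactant at its lowest located minimum. The calculation finds a barrier that comes to 15.6 kcal/mol above the reactant at its lowest located minimum, in electronic energy at ωB97M-V/def2-TZVP//B3LYP-D3(BJ)/def2-SVP in the gas phase.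

The same saddle point and minima can be evaluated with other methods. Side by side, on the geometries optimised at B3LYP-D3(BJ)/def2-SVP, the saddle point's and those of the minima on both sides, the barrier in electronic energy above the reactant at its lowest located minimum in the gas phase comes to 12.5 kcal/mol at B3LYP-D3(BJ)/def2-SVP, 16.0 kcal/mol at M06-2X/6-311+G(d,p), 16.6 kcal/mol at M06-2X/def2-TZVP, 11.1 kcal/mol at PBE0-D3(BJ)/def2-SVP and 15.6 kcal/mol at ωB97M-V/def2-TZVP.

How far does a change of level move the barrier from its value at the level of the geometries? One comparison runs as follows: in electronic energy in the gas phase, the change from B3LYP-D3(BJ)/def2-SVP to M06-2X/6-311+G(d,p)//B3LYP-D3(BJ)/def2-SVP raises the barrier, counted from the reactant at its lowest located minimum, by 3.5 kcal/mol. A second comparison concerns the same functional with another basis: in electronic energy in the gas phase, the change from B3LYP-D3(BJ)/def2-SVP to M06-2X/def2-TZVP//B3LYP-D3(BJ)/def2-SVP raises the barrier, counted from the reactant at its lowest located minimum, by 4.1 kcal/mol. A third completes the set: in electronic energy in the gas phase, the change from B3LYP-D3(BJ)/def2-SVP to PBE0-D3(BJ)/def2-SVP//B3LYP-D3(BJ)/def2-SVP lowers the barrier, counted from the reactant at its lowest located minimum, by 1.4 kcal/mol.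

There remains the end of the path, where the former H8 sits on C10.

The step has a reaction energy that comes to -18.9 kcal/mol between the minima at the two ends of the path, in electronic energy at B3LYP-D3(BJ)/def2-SVP in the gas phase.

The step shows a reaction energy that comes to -24.0 kcal/mol between the minima at the two ends of the path, in electronic energy at ωB97M-V/def2-TZVP//B3LYP-D3(BJ)/def2-SVP in the gas phase.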